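`C[C:8](O)=[O:5].CO[CH2:4][NH2:6]`

Two bonds have to form, C8-H4 and O5-H6, and two have to break, H4-C4 and H6-N6. C4-N6 rises to a double bond, and C8-O5 drops to a single bond. Both hydrogens travel from `CO[CH2:4][NH2:6]` to `C[C:8](=[O:5])O`: H4 passes from C4 to C8, and H6 passes from N6 to O5. What remains are `[H]/N=C/OC` and `CC(O)O`.

Which atoms take part at the saddle point? The reacting atoms form a ring of six atoms there: C8, O5, H6, N6, C4 and H4. The saddle point and the minima on both sides were optimised at B3LYP-D3(BJ)/def2-SVP, in the gas phase. Every other level met below is a single point on those geometries.

Two questions stand open. How high is the barrier at the level of the optimisation, and what is the reaction energy there? And what do the other levels give for this step, with what shift against that level?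

The level is B3LYP-D3(BJ)/def2-SVP in the gas phase and the energies are given in electronic energy, unless something else is named; a barrier is counted from the separated molecules. For this step the calculation finds a 35.8 kcal/mol barrier in electronic energy above the separated molecules at B3LYP-D3(BJ)/def2-SVP in the gas phase. The step also has a reaction energy in electronic energy between the separate, relaxed molecules of the two sides at B3LYP-D3(BJ)/def2-SVP in the gas phase that comes to 15.9 kcal/mol.

What does the dispersion term do to that barrier? Taking the term away leaves B3LYP/def2-SVP, and on those geometries the step has a 41.9 kcal/mol barrier in electronic energy above the separated molecules at B3LYP/def2-SVP//B3LYP-D3(BJ)/def2-SVP in the gas phase. At B3LYP-D3(BJ)/def2-SVP, in electronic energy, the D3(BJ) dispersion term lowers the barrier, counted from the separated molecules, by 6.1 kcal/mol. For the two sides of the reaction, the calculation arrives at a reaction energy in electronic energy between the separate, relaxed molecules of the two sides at B3LYP/def2-SVP//B3LYP-D3(BJ)/def2-SVP in the gas phase that comes to 16.3 kcal/mol.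

Which level comes next? Another functional and another basis set enter here. What does this level make of the step? On the same geometries it has a 43.9 kcal/mol barrier in electronic energy above the separated molecules at M06-2X/def2-TZVP//B3LYP-D3(BJ)/def2-SVP in the gas phase. The step then carries a reaction energy in electronic energy between the separate, relaxed molecules of the two sides at M06-2X/def2-TZVP//B3LYP-D3(BJ)/def2-SVP in the gas phase that comes to 12.8 kcal/mol. Going from B3LYP-D3(BJ)/def2-SVP to M06-2X/def2-TZVP//B3LYP-D3(BJ)/def2-SVP, in electronic energy in the gas phase, raises the barrier, counted from the separated molecules, by 8.0 kcal/mol.

One level remains, with a further functional on the basis set of the previous level. How does the step stand there? On the same geometries the calculation yields a 44.9 kcal/mol barrier in electronic energy above the separated molecules at ωB97M-V/def2-TZVP//B3LYP-D3(BJ)/def2-SVP in the gas phase. For the two sides, the step has a reaction energy in electronic energy between the separate, relaxed molecules of the two sides at ωB97M-V/def2-TZVP//B3LYP-D3(BJ)/def2-SVP in the gas phase that comes to 14.2 kcal/mol. Going from B3LYP-D3(BJ)/def2-SVP to ωB97M-V/def2-TZVP//B3LYP-D3(BJ)/def2-SVP, in electronic energy in the gas phase, raises the barrier, counted from the separated molecules, by 9.1 kcal/mol.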